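`C#[C:9][C:5](O)(C=C)[C-:6]=[NH2+:8]`

A hydroxyl group, a vinyl group and an ethynyl group sit on C5 in the reaction `C#[C:9][C:5](O)(C=C)[C-:6]=[NH2+:8]>>C#[C:9]/[C:6]([NH2:8])=[C:5](\O)C=C`, and next to C5 stands C6, which carries a formal negative charge and a double bond to N8. In this step, as in every member of its class, a carbon-carbon bond forms, a carbon-carbon bond breaks, a carbon-carbon single bond becomes a double bond and a carbon-nitrogen double bond becomes a single bond; the members are steps that start from one molecule, all from a public data set and recomputed here. For the class it counts which bonds change and which of them share an atom, nothing else in the molecule; no member has more than 9 non-hydrogen atoms.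

The reactant has eight non-hydrogen atoms and no ring. C5 has four neighbours and no hydrogen: C9, C6, the hydroxyl oxygen and a carbon of the vinyl group. C9 is the inner carbon of the ethynyl group, and the outer carbon of that group bears one hydrogen. C6 bears no hydrogen and has two neighbours, C5 and N8. N8 bears two hydrogens and a formal positive charge, so the two formal charges sit on adjacent atoms and the molecule is neutral overall.

In this step the ethynyl group changes its carbon. C5-C9 breaks and C6-C9 forms, with C9 as the atom the two bonds share. C6-N8 drops to a single bond and C5-C6 rises to a double bond. At the saddle point C5, C6 and C9 form a three-membered ring, and N8 lies outside it. The product `C#[C:9]/[C:6]([NH2:8])=[C:5](\O)C=C` is new in its C5-C6 double bond and its C6-C9 bond: C6 now bears the ethynyl group and an amino group, C5 the hydroxyl and vinyl groups, and the formal charges are gone.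

One level throughout, B3LYP-D3(BJ)/def2-SVP, geometries and harmonic frequencies included; 298.15 K, an ideal gas at 1 atm; in this class one molecule passes through the saddle point; each barrier is taken from the minimum at the reactant end of the path. To the electronic barrier are added the changes in zero-point energy and thermal enthalpy and the entropy term, which is minus the temperature times the change in entropy. For this step the calculation gives 26.1 kcal/mol in electronic energy and 24.9 kcal/mol in free energy: its correction is -1.2 kcal/mol. 114 steps counted for the class: a median correction of -1.3 kcal/mol, four in five between -2.2 kcal/mol and -0.5 kcal/mol; this step's correction lies inside that range. An estimate for a further step of the class: its electronic barrier with 1.3 kcal/mol taken off, give or take 0.9 kcal/mol; at least four counted steps in five bear that out. Checked on this step itself: 24.8 kcal/mol from the rule, 24.9 kcal/mol from the calculation, a distance of 0.1 kcal/mol, inside the margin.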